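What does this amine oxide do to its bonds, and what barrier do two kinds of calculation give for the step?

Start with the drawing, `C[N+:2](C)([O-:4])[CH2:8]/[CH:9]=[CH:1]/c1ccccc1>>C[N:2](C)[O:4][C@H:1](c1ccccc1)[CH:9]=[CH2:8]`, and with the groups on the reacting atoms. N2 bears two methyl groups, the oxygen O4 and the methylene carbon C8, and it carries a formal positive charge. O4 carries a formal negative charge and has no other bond. C8 is joined to C9, C9 is joined by a double bond to C1, and C1 bears the phenyl group and one hydrogen. The double bond is drawn trans.

As drawn, from left to right, this step is a [2,3]-Meisenheimer rearrangement of an allylic amine oxide.

Now read the changes between the labelled atoms. C8-N2 breaks, and C1-O4 forms. C1-C9 drops to a single bond, and C9-C8 rises to a double bond. What is new in the product is the oxygen on C1 and the terminal double bond: C1, drawn as a stereocentre, now bears O4, the phenyl group, a hydrogen and a vinyl group, while O4 links C1 to N2 and both of these atoms are formally neutral.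

On geometries from B3LYP-D3(BJ)/def2-SVP throughout: electronic energies in the gas phase, with barriers from the reactant at its lowest located minimum. This step's barrier is 12.0 kcal/mol at B3LYP/def2-SVP and 10.7 kcal/mol at B3LYP-D3(BJ)/def2-SVP: it moves by -1.3 kcal/mol. Over 91 steps of the class, computed alike, that change has a median of -0.5 kcal/mol; its middle eight tenths run from -1.2 kcal/mol to +0.2 kcal/mol: this step lies under the lower end of that span. The class's median move is small, -0.5 kcal/mol, so it is the allowance that counts; for a next step computed alike, put the B3LYP-D3(BJ)/def2-SVP barrier at the B3LYP/def2-SVP barrier plus the class's median, allowance 0.7 kcal/mol: the sum lay that near in eight of ten or more of the steps counted. This step's own two misses: 1.3 kcal/mol with nothing added, 0.8 kcal/mol with the median added (11.5 kcal/mol against 10.7 kcal/mol); the second is outside the allowance. The 91 steps counted include this step. This step's barrier is better taken from ωB97M-V/def2-TZVP, which on the same geometries gives 22.5 kcal/mol.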